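`C[C:7]1=[C:6](N)C[C:3](=O)[O:9]1`

The question: what does exchanging the methyl group on C7 for an amino group do to the barrier of the ring contraction `C[C:7]1=[C:6](N)C[C:3](=O)[O:9]1>>C[C:7](=[O:9])[C:6]1(N)C[C:3]1=O`, and to its transition state?

Answer. In the five-membered rings of `C[C:7]1=[C:6](N)C[C:3](=O)[O:9]1` and `N[C:6]1=[C:7](N)[O:9][C:3](=O)C1`, C7 carries the varied group and the ring oxygen O9. C7 is double-bonded to C6, which carries an amino group in both members, and O9 links C7 to the carbonyl carbon C3. As drawn, C3-C6 forms, C3-O9 breaks, C7-O9 rises to a double bond and C7-C6 drops to a single bond, so the varied group stands on a reacting atom, next to C6. The five-membered ring contracts to a three-membered ring of C3, C6 and the ring methylene carbon, and C7 ends outside it as a carbonyl carbon. In both members, C3, C6, C7 and O9 form a ring of four atoms at the transition state.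

The forecaster expected the amino group to push electron density through the C7-C6 double bond onto C6, which would make C6 a stronger nucleophile toward C3. It reasoned that the carbonyl emerging at C7 would be of the amide type and would stabilise the negative charge building on O9. A methyl group should offer neither benefit to a comparable degree. The forecaster thought that stabilisation of the amino reactant would eat into this advantage, but it judged that the two benefits would dominate. The forecaster concluded that the amino member would have the lower barrier, and it guessed the size of the gap.

What follows is electronic energy at ωB97M-V/def2-TZVP on geometries from B3LYP-D3(BJ)/def2-SVP in the gas phase wherever nothing else is named, with each barrier counted from the minimum at the reactant end of the path. The blind forecast that the amino member would have the lower barrier holds: the barrier in electronic energy above the minimum at the reactant end of the path at ωB97M-V/def2-TZVP//B3LYP-D3(BJ)/def2-SVP in the gas phase for the amino member, 42.7 kcal/mol, is lower than that for the methyl member, 55.5 kcal/mol. In size, the blind forecast of 4.0 kcal/mol for the gap by which the amino member would lie below the other, both barriers taken in electronic energy above the minimum at the reactant end of the path at ωB97M-V/def2-TZVP//B3LYP-D3(BJ)/def2-SVP in the gas phase, came out 8.8 kcal/mol too small. Stated from one member to the other, the barrier in electronic energy above the minimum at the reactant end of the path at ωB97M-V/def2-TZVP//B3LYP-D3(BJ)/def2-SVP in the gas phase of the amino member lies 12.8 kcal/mol below that of the methyl member.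

For the transition states, by bond order is meant the Wiberg bond order in the IAO basis, at B3LYP-D3(BJ)/def2-SVP. The bond to ask about beside the changed group is C3-C6, which joins C6 to the carbonyl carbon. The methyl member shows 1.96 Å for C3-C6 and 2.33 Å for C3-O9 at the transition state of the methyl member, and the amino member shows 1.95 Å for C3-C6 and 2.15 Å for C3-O9 at the transition state of the amino member. The two members are about the same in the C3-C6 distance and the share of its change in bond order that C3-C6 has made, all at the transition state.

Now C3-O9, the bond that breaks. C3-O9 at the transition state of the amino member, 2.15 Å, is shorter than that bond at the transition state of the methyl member, 2.33 Å, and the share of its change in bond order that C3-O9 has made at the transition state of the amino member, 79%, is smaller than that at the transition state of the methyl member, 87%. Within each member, at the transition state of the methyl member, C3-O9 is further along than C3-C6, and C3-O9 is further along than C3-C6 at the transition state of the amino member. On the position along the path, the transition state is late in both members.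

As for where the step ends, the reaction energy in electronic energy between the minima at the two ends of the path at ωB97M-V/def2-TZVP//B3LYP-D3(BJ)/def2-SVP in the gas phase for the amino member, 22.2 kcal/mol, is lower than that for the methyl member, 39.1 kcal/mol.

Does the C3-O9 distance at the transition state go with the barrier in this pair?

In this pair the lower barrier in electronic energy above the minimum at the reactant end of the path at ωB97M-V/def2-TZVP//B3LYP-D3(BJ)/def2-SVP in the gas phase goes with the shorter C3-O9 distance at the transition state.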